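Which bonds change in the step `[BH3-:6][NH3+:9].C[C:3](C)=[N:8]c1cc(F)cc(F)c1>>[BH2:6][NH2:9].C[CH:3](C)[NH:8]c1cc(F)cc(F)c1`, and how far does its barrier depend on the kind of calculation? As drawn, from left to right, this step is a transfer of two hydrogens from an amine borane to an imine.

The bonds to be made are H6-C3 and H9-N8; the bonds to be broken are B6-H6 and H9-N9. H6 passes from B6 to C3, and H9 passes from N9 to N8. C3-N8 drops to a single bond. B6-N9 is drawn as a single bond on both sides of the arrow.

The amine borane has a core of two atoms, B6 joined to N9, with three hydrogens on each. H6 is one of the three on B6, and H9 is one of the three on N9. B6 carries a formal negative charge and N9 a formal positive charge. Neither atom bears a carbon group.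

The imine has its double bond between C3 and N8. C3 bears two methyl groups and no hydrogen. N8 bears no hydrogen either; its other substituent is a benzene ring of six carbons, attached directly. That ring carries two fluorines, each two ring bonds away from the carbon attached to N8, and hydrogens on the remaining three positions.

New in the amine product are the two bonds to hydrogen: C3 now bears the former H6 along with its two methyl groups, and N8 now bears the former H9 along with the fluorinated ring. The other product has two hydrogens on B6, two on N9 and no formal charge on either atom.

On geometries from B3LYP-D3(BJ)/def2-SVP throughout: electronic energies in the gas phase, with barriers from the separated molecules. From B3LYP-D3(BJ)/def2-SVP to ωB97M-V/def2-TZVP this step's barrier goes from 5.4 kcal/mol to 12.7 kcal/mol: by +7.3 kcal/mol. In its class, 44 steps computed alike, the same change comes to +7.1 kcal/mol in the median and to between +6.5 kcal/mol and +8.5 kcal/mol in eight of ten: this step lies inside that span. For a next step of this class computed alike: add the class's median to the barrier at B3LYP-D3(BJ)/def2-SVP and allow for 1.4 kcal/mol: so near the sum came to the barrier at ωB97M-V/def2-TZVP in eight of ten or more of these steps. On this step itself 5.4 kcal/mol with the median added gives 12.5 kcal/mol, 0.2 kcal/mol from the 12.7 kcal/mol at ωB97M-V/def2-TZVP: within that allowance.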